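`C[SiH:1](C)[O:4]/[CH:9]=[CH:3]\[CH:6]=[N:8]\c1ccccc1F>>C[SiH:1](C)[N:8](c1ccccc1F)/[CH:6]=[CH:3]\[CH:9]=[O:4]`

`C[SiH:1](C)[O:4]/[CH:9]=[CH:3]\[CH:6]=[N:8]\C1CC1>>C[SiH:1](C)[N:8](C1CC1)/[CH:6]=[CH:3]\[CH:9]=[O:4]`

Read from left to right, both reactions drawn here are of one class: each is a 1,5-shift of a silyl group from oxygen to nitrogen.

In the 2-fluorophenyl member and the cyclopropyl member alike, a chain of five atoms runs from O4 through C9, C3 and C6 to N8. C9 and C3 share a double bond, as do C6 and N8, which makes N8 an imine nitrogen. Si1 carries two methyl groups and one hydrogen, and it is bonded to O4 at one end of the chain. In the same step of both reactions, N8-Si1 forms at the other end and O4-Si1 breaks. Along the chain, C9-O4 rises to a double bond and C6-C3 rises to a double bond, while N8-C6 drops to a single bond and C3-C9 drops to a single bond.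

The one group that differs is the substituent on N8, the atom that gains the bond to Si1. This group therefore sits directly on a reacting atom. In the 2-fluorophenyl member it is a benzene ring, joined through one ring carbon, with fluorine on the neighbouring ring carbon. In the cyclopropyl member it is a ring of three carbon atoms. Each product has N8 bonded to Si1, to C6 and to the member's own group, with a double bond between C6 and C3, and C9 and O4 form an aldehyde group at the end of the chain.

The geometries come from the gas phase for both media; a barrier means, for both members, the height above the reactant at its lowest located minimum; every barrier below is an electronic energy at B3LYP-D3(BJ)/def2-SVP; no lower barrier is named where the two lie within 1.0 kcal/mol. The barriers in the gas phase are 6.9 kcal/mol for the 2-fluorophenyl member and 6.0 kcal/mol for the cyclopropyl member: the two lie 0.9 kcal/mol apart, too close to call. In a conductor-like polarizable continuum model of acetonitrile the barrier is 5.9 kcal/mol for the 2-fluorophenyl member and 7.3 kcal/mol for the cyclopropyl member; the gap is 1.4 kcal/mol, and the lower barrier is the 2-fluorophenyl member's. Going from the gas phase to the conductor-like model of acetonitrile, the barrier of the 2-fluorophenyl member moves by -1.0 kcal/mol, that of the cyclopropyl member by +1.3 kcal/mol; the gap between the two, counted as the cyclopropyl member's barrier less the 2-fluorophenyl member's, changes from -0.9 kcal/mol to +1.4 kcal/mol, by 2.3 kcal/mol. Among 64 counted pairs that 57 reactions of the class form, the median size of a barrier's move is 1.1 kcal/mol, that of a gap's move 1.6 kcal/mol; 2.4 kcal/mol or less is the move of eight gaps in ten; 38 of the pairs have a gap that is called in the gas phase: in the conductor-like model of acetonitrile the order is kept in 30 of these, turned round in none and too close to call in 8; the class's count takes in this pair too. As for a further pair of this class, the gap in the conductor-like model of acetonitrile is estimated as the gap in the gas phase, plus or minus 2.4 kcal/mol in eight cases of ten; a barrier by itself moves by 1.1 kcal/mol in the median, no further than a gap (1.6 kcal/mol); these numbers leave aside how near the continuum model comes to the truth. This pair's gap moves by 2.3 kcal/mol, within the allowance of 2.4 kcal/mol; and an order that cannot be called in the gas phase is called in the conductor-like model of acetonitrile: the lower barrier is the 2-fluorophenyl member's.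

How often such an estimate holds was counted on some computed cases of the class; for further cases it may hold less often.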